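Which bonds have to be made and broken in `CN(C)C(=O)[C@@H:2](C)[CH2:1][N+:6](C)(C)[O-:4]>>CN(C)C(=O)[C:2](C)=[CH2:1].C[N:6](C)[OH:4]`, and what is each molecule here?

The bond to make is H2-O4, and the two to break are H2-C2 and C1-N6. As drawn, from left to right, this step is a Cope elimination. The reactant, `C[C@@H:2]([CH2:1][N+:6](C)(C)[O-:4])C(=O)N(C)C`, is an amine oxide. N6 carries two methyl groups, the oxygen O4 and the methylene carbon C1, with a formal positive charge on N6 and a formal negative charge on O4. C1 is joined to C2, which holds H2, a methyl group and the dimethylamide group. Counting from O4, the chain runs through N6, C1 and C2 to H2. H2 passes from C2 to O4, and N6 leaves C1. C2-C1 rises to a double bond. The alkene that results is `[CH2:1]=[C:2](C)C(=O)N(C)C`, with the methyl and dimethylamide groups on C2 and a methylene end at C1. C2 is a stereocentre in the reactant as drawn, and in this alkene it is a doubly bonded carbon. The other product, `C[N:6](C)[OH:4]`, is dimethylhydroxylamine: N6 is neutral there, and O4 bears the former H2.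

One level serves throughout, B3LYP-D3(BJ)/def2-SVP, and the energies are electronic; the zero of every barrier is the reactant at its lowest located minimum; the structures are the gas-phase ones throughout, and a solvent model is laid on them in single-point calculations. From the gas phase to a conductor-like polarizable continuum model of toluene this step's barrier goes from 17.7 kcal/mol to 20.0 kcal/mol; the shift with the change of medium is +2.3 kcal/mol. With 73 steps of this class counted, the shift of the barrier has +2.4 kcal/mol as its median and +1.4 kcal/mol to +3.0 kcal/mol as the span of eight in ten; this step, itself counted, lies within that span. Where a further step of this class comes in, the barrier in the conductor-like model of toluene is estimated as the one in the gas phase plus 2.4 kcal/mol, plus or minus 1.0 kcal/mol (so far does the span reach from its median); the margin is as wide as the shift scatters in the class and says nothing of a model's accuracy. On the present step 17.7 kcal/mol plus 2.4 kcal/mol comes out at 20.1 kcal/mol, while the conductor-like model of toluene gives 20.0 kcal/mol, so that 0.1 kcal/mol lies between the two, inside the margin; without the 2.4 kcal/mol of the rule the gap is 2.3 kcal/mol.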